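The forecaster had the two drawn molecules, the product, the list of bonds that change, the method and the medium. It had no energy, no length and no bond order from any calculation.

What do the structures say? The reaction is `COC/[CH:5]=[CH:4]/[CH:7]=[CH2:3].O=C1OC(=O)[CH:9]=[CH:6]1>>COC[C@H:5]1[CH:4]=[CH:7][CH2:3][C@H:6]2C(=O)OC(=O)[C@@H:9]12`. Here partner A is `[CH2:3]=[CH:7]/[CH:4]=[CH:5]/COC`, which bears C3, C4, C5 and C7, and partner B is `O=C1[CH:6]=[CH:9]C(=O)O1`, which bears C6 and C9. In partner A the four labelled carbons make a chain, C3, C7, C4, C5, with double bonds drawn at C3-C7 and C4-C5. C5 carries the methoxymethyl group, and C3 is a plain methylene end. In partner B the carbons C6 and C9 share the double bond of a five-membered anhydride ring, each next to a carbonyl group. In the product a new six-membered ring appears. C3-C6 forms and C5-C9 forms. C3-C7, C4-C5 and C6-C9 each drop to a single bond, and C7-C4 rises to a double bond. At the transition state the reacting atoms form a ring of six atoms, and the approach treated is the endo one.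

How did the forecast go from there? The forecaster reasoned that the methoxymethyl group is a weak donor that would speed the reaction a little. It reasoned that the two ends of partner A would be unequal, and that the bond at the substituted end C5 should be the longer of the two forming bonds at the saddle point. The forecaster thought the difference should stay small, since partner B is symmetric. For the barrier the forecaster expected a value below that of the parent pairs it had in mind. The forecaster argued that a cycloaddition releasing heat, with a strongly activated partner B, should have an early transition state with long forming bonds.

How long are the forming bonds at the saddle point? The optimised structure has C3-C6 at 2.21 Å at the transition state. The forecast of 2.18 Å for C3-C6 is 0.03 Å shorter than the calculated value and counts as a hit. For scale, the same pair of atoms ends as C3-C6 at 1.55 Å at the product end of the path.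

And the other new bond? At the substituted end the geometry shows C5-C9 at 2.30 Å at the transition state. On this distance, the forecast of 2.32 Å for C5-C9 is 0.02 Å longer than the calculated value and counts as a hit. The end of the path has C5-C9 at 1.56 Å at the product end of the path.

How far have the bonds come? A word on the measures: the bond orders are of Wiberg's kind, in the IAO basis and the charges are IAO charges, at B3LYP-D3(BJ)/def2-SVP. By that count C3-C6 stands at 36% of its change in bond order at the transition state, and C5-C9 stands at 30% of its change in bond order. The bonds of the old double-bond pattern can be followed too: the analysis assigns a bond order of 1.48 for C3-C7, a bond order of 1.48 for C4-C5 and a bond order of 1.44 for C6-C9. The middle bond of partner A carries a bond order of 1.39 for C7-C4. Over the whole set of changing bonds the calculation finds a synchronicity of 0.91 at the transition state, and along the path the bonds change in one stage. Then, on average the two forming bonds stand at 33% of their change in bond order at the transition state. Regarding the position of the saddle point, the blind forecast that the transition state would be early holds: the saddle point is early.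

Does charge move between the molecules? According to the population analysis, partner A has given up 0.20 e of charge at the transition state, and partner B has taken up 0.20 e of charge at the transition state.

What does the climb consist of? The convention comes before any energy: what follows is enthalpy at ωB97M-V/def2-TZVP on geometries from B3LYP-D3(BJ)/def2-SVP in the gas phase wherever nothing else is named, with each barrier counted from the separated molecules. Splitting the electronic barrier into parts, the 21.1 kcal/mol of electronic energy to distort partner A, the 8.4 kcal/mol of electronic energy to distort partner B and the electronic interaction energy of -28.1 kcal/mol between them add up to the barrier of 1.4 kcal/mol in electronic energy above the separated molecules at B3LYP-D3(BJ)/def2-SVP in the gas phase.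

Where does the reaction end in energy? The product side is reached with a reaction energy in enthalpy between the separate, relaxed molecules of the two sides at ωB97M-V/def2-TZVP//B3LYP-D3(BJ)/def2-SVP in the gas phase that comes to -45.0 kcal/mol.

How high is the barrier itself? The endo saddle point stands at a barrier of 10.2 kcal/mol in enthalpy above the separated molecules at ωB97M-V/def2-TZVP//B3LYP-D3(BJ)/def2-SVP in the gas phase. The blind forecast of 15.0 kcal/mol for the barrier in enthalpy above the separated molecules at ωB97M-V/def2-TZVP//B3LYP-D3(BJ)/def2-SVP in the gas phase lies 4.8 kcal/mol over the calculated value.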